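We begin at the reactant end of the path, standing at the board with the two molecules as drawn, and we take our time over them: `c1ccc([C:8]#[N+:6][S-:9])cc1.NC(=O)[CH:5]=[CH2:3]>>NC(=O)[C@H:5]1[S:9][N:6]=[C:8](c2ccccc2)[CH2:3]1`

On the left stand two separate molecules. In the first, a phenyl ring carries C8, C8 is triply bonded to N6, and N6 is bonded to the terminal sulfur S9. The drawing puts a formal plus charge on N6 and a formal minus charge on S9. In the second, C3 is a methylene end, doubly bonded to C5, and C5 carries the amide group.

The step drawn here, read from left to right, is a 1,3-dipolar cycloaddition of a nitrile sulfide to an alkene.

On the right we find a single molecule with a five-membered ring, made of one sulfur, one nitrogen and three carbons, and neither formal charge remains. Going round that ring we meet C5, S9, N6, C8 and C3, and then C5 again. The phenyl ring stays on C8 and the amide group stays on C5.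

Setting the two sides against each other, we see that two bonds form. C8-C3 joins the phenyl-bearing carbon to the methylene end, and S9-C5 joins the sulfur to the carbon with the amide group. C3-C5 drops to a single bond. C8-N6 is drawn triple on the left and double on the right. The four atoms to keep our eyes on are C8, C3, S9 and C5.

We fix our terms at this point. Unless something else is named, barriers are counted from the complex of the two partners and given in electronic energy, in the gas phase, at B3LYP-D3(BJ)/def2-SVP. Likewise, by bond order is meant the Wiberg bond order in the IAO basis.

Now we walk along the path. We put one finger on the pair C8 and C3 and another on the pair S9 and C5, and in the calculation the point at 24% of the stretch of the path in which the bonds change has an electronic energy at B3LYP-D3(BJ)/def2-SVP in the gas phase of 14.6 kcal/mol above the complex of the two partners, with 2.37 Å for C8-C3 (bond order 0.17), 2.89 Å for S9-C5 (0.14).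

Where does the transition state lie? The transition state comes at 33% of the stretch of the path in which the bonds change. In it the amide carbonyl group is s-cis to the reacting C3-C5 double bond.

How high does it stand? The climb comes out as a barrier of 15.3 kcal/mol at B3LYP-D3(BJ)/def2-SVP in the gas phase, in electronic energy, above the complex of the two partners. Beside it stands a barrier of 17.5 kcal/mol at ωB97M-V/def2-TZVP//B3LYP-D3(BJ)/def2-SVP in the gas phase, in electronic energy, above the complex of the two partners.

What share of their change in bond order have the forming bonds made at the transition state? At the transition state the two forming bonds stand, on average, at 25% of their change in bond order; under 40% counts as early and over 60% as late, so it is early; the per cent of the stretch measures something else, the place on the way. Along the path the bonds change in one stage.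

Beyond the transition state we come back to the same two pairs of atoms, C8 with C3 and S9 with C5, and here the point at 75% of the stretch of the path in which the bonds change has an electronic energy at B3LYP-D3(BJ)/def2-SVP in the gas phase of 9.5 kcal/mol below the complex of the two partners, with 1.61 Å for C8-C3 (bond order 0.91), 2.40 Å for S9-C5 (0.69).

At 75% of that stretch the path is not yet at its end: the energy there lies 22.3 kcal/mol above the minimum at the product end of the path. The calculation gives a reaction energy of -31.8 kcal/mol at B3LYP-D3(BJ)/def2-SVP in the gas phase, in electronic energy, between the minima at the two ends of the path. With the geometries unchanged, a better level, ωB97M-V/def2-TZVP, gives this step a reaction energy of -41.7 kcal/mol.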